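`C[N:9]=[N+:3]=[N-:4].CC[C:8](C(=O)OC)=[CH2:2]>>CC[C@@:8]1(C(=O)OC)[N:4]=[N:3][N:9](C)[CH2:2]1`

`C[N:9]=[N+:3]=[N-:4].COC[C:8](C(=O)OC)=[CH2:2]>>COC[C@:8]1(C(=O)OC)[N:4]=[N:3][N:9](C)[CH2:2]1`

Each of the two reactions drawn here, read from left to right, is a 1,3-dipolar cycloaddition of an azide to an alkene.

The single change: the group on C8 is ethyl in the ethyl member and methoxymethyl in the methoxymethyl member, i.e. one oxygen atom put between the methylene and the methyl of that side chain. The rest is the same in both. The azide is methyl azide, a chain of three nitrogens, N9, N3 and N4, with the methyl on N9. The alkene partner has a bare methylene end, C2, double-bonded to C8, and C8 also carries a methyl ester group and the varied group. Two bonds form in both members: N9-C2 and N4-C8. C2-C8 drops to a single bond, and N9-N3 drops to a single bond. Note where the varied group sits: directly on C8, a reacting atom and one end of the new N4-C8 bond, sharing that carbon with the ester group. Each product is a five-membered ring of C2, C8, N4, N3 and N9, with a double bond between N4 and N3 and the methyl on N9. C8 is now a stereocentre bearing the ester group and the varied group, drawn as one configuration.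

A gap is called only where it is larger than 1.0 kcal/mol; one set of geometries, from B3LYP-D3(BJ)/def2-SVP, serves both levels; the two barriers have one kind of zero: the separated molecules; every barrier below is an electronic energy in the gas phase.

The barriers at B3LYP/def2-SVP are 17.3 kcal/mol for the ethyl member and 18.4 kcal/mol for the methoxymethyl member, a gap of 1.1 kcal/mol with the ethyl member as the lower.

The ethyl member comes to a barrier of 10.2 kcal/mol at B3LYP-D3(BJ)/def2-SVP, the methoxymethyl member to one of 10.2 kcal/mol, alike to the tenth and so too close to call.

Set against B3LYP/def2-SVP, B3LYP-D3(BJ)/def2-SVP moves the ethyl member's barrier by -7.1 kcal/mol and the methoxymethyl member's by -8.2 kcal/mol; the gap, the methoxymethyl member's barrier less the ethyl member's, goes from +1.1 kcal/mol to 0.0 kcal/mol: a move of 1.1 kcal/mol.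

Over 490 counted pairs, made of 505 reactions of this class, by size, the median move is 7.5 kcal/mol for a barrier and 0.6 kcal/mol for a gap, and eight gaps of ten move by 1.3 kcal/mol or less; the order that is called at B3LYP/def2-SVP, in 267 pairs, stands at B3LYP-D3(BJ)/def2-SVP in 218, is turned round in 1 and is too close to call in 48; this pair is among those counted.

As for a further pair of this class, the gap at B3LYP/def2-SVP stands for the gap at B3LYP-D3(BJ)/def2-SVP, give or take 1.3 kcal/mol in eight cases of ten; the barriers themselves move at least twice as far: 7.5 kcal/mol in the median against 0.6 kcal/mol; what is counted is how the change of level carries through a pair, not the error of either level.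

This pair's gap moves by 1.1 kcal/mol, within the 1.3 kcal/mol that eight of ten keep; and the order that is called at B3LYP/def2-SVP cannot be called at B3LYP-D3(BJ)/def2-SVP.

How often such an estimate holds was counted on some computed cases of the class; for further cases it may hold less often.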